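`FC(F)(F)[C:4]#[N+:5][O-:2].COC[C:6](C)=[S:3]>>COC[C@@:6]1(C)[O:2][N:5]=[C:4](C(F)(F)F)[S:3]1`

`C=C[C:4]#[N+:5][O-:2].COC[C:6](C)=[S:3]>>C=C[C:4]1=[N:5][O:2][C@:6](C)(COC)[S:3]1`

One class holds both reactions shown: taken from left to right as drawn, either one is a 1,3-dipolar cycloaddition of a nitrile oxide to a thiocarbonyl group.

One change separates the two drawings: the trifluoromethyl member has a trifluoromethyl group on C4, and the vinyl member has a vinyl group there. Left-hand side, both members: two molecules. One is the nitrile oxide, a chain of C4, N5 and O2 with a triple bond from C4 to N5, a formal plus on N5 and a formal minus on O2. The other is the same thiocarbonyl compound in both, with S3 double-bonded to C6, and C6 carrying a methyl and a methoxymethyl group. Right-hand side, both members: one molecule, with a ring of five atoms running C4, S3, C6, O2, N5 and back to C4. Two bonds form, the same two in both members: C4-S3 and O2-C6. S3-C6 drops to a single bond. C4-N5 drops to a double bond. Both formal charges are gone on the right. No pair of bonded atoms comes apart. Note on position: the changed group sits directly on C4, an atom whose bonds change. On the left, C4 is the end of the nitrile oxide chain; on the right, it's the ring carbon between N5 and S3, with the group still bonded straight to it.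

Right-hand side less left-hand side, taken between the separate, relaxed molecules of the two sides: that is either member's reaction energy; structures are not part of the comparison: reactants and products are those optimised at B3LYP-D3(BJ)/def2-SVP for both levels; what is compared throughout is the electronic reaction energy in the gas phase; reaction energies are ranked with their signs, the more negative being the lower, and not ranked at 1.0 kcal/mol or less apart.

At M06-2X/def2-TZVP the reaction energy of the trifluoromethyl member is -51.1 kcal/mol and that of the vinyl member -46.4 kcal/mol, so that the trifluoromethyl member lies 4.7 kcal/mol lower.

For the reaction energy at ωB97M-V/def2-TZVP the calculation returns -53.3 kcal/mol for the trifluoromethyl member and -49.6 kcal/mol for the vinyl member; the difference comes to 3.7 kcal/mol, and the lower value belongs to the trifluoromethyl member.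

Subtracting the trifluoromethyl member's reaction energy from the vinyl member's gives the energy of a formal exchange: the vinyl member's reaction forwards, the trifluoromethyl member's backwards.

On going from M06-2X/def2-TZVP to ωB97M-V/def2-TZVP the reaction energy of the trifluoromethyl member shifts by -2.2 kcal/mol, the one of the vinyl member by -3.2 kcal/mol; the difference was +4.7 kcal/mol and becomes +3.7 kcal/mol: a change of 1.0 kcal/mol.

From 59 reactions of this class 83 pairs were formed and counted: signs aside, the median is 3.0 kcal/mol for a reaction energy's shift and 0.9 kcal/mol for a difference's change, and 1.2 kcal/mol bounds the change in eight pairs out of ten; for the 56 pairs that can be ranked at M06-2X/def2-TZVP, the ranking at ωB97M-V/def2-TZVP is the same in 53, reversed in none and too close to call in 3; this pair is one of the pairs counted for the class.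

For a pair of the class that was not counted, take the difference as it stands at M06-2X/def2-TZVP and use that value at ωB97M-V/def2-TZVP: eight pairs out of ten stay within 1.2 kcal/mol; the lower member stays the lower in 53 of 56 pairs that can be ranked; one reaction energy alone shifts by 3.0 kcal/mol in the median, at least double the 0.9 kcal/mol of a difference; whether either level is right in itself, these counts do not say.

Held against that rule, this pair's difference changes by 1.0 kcal/mol, within the rule's 1.2 kcal/mol; the ranking is the same both times: the trifluoromethyl member lies lower at M06-2X/def2-TZVP and at ωB97M-V/def2-TZVP.

How often such an estimate holds was counted on some computed cases of the class; for further cases it may hold less often.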